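Start with the groups that you can read off the drawing around the reacting atoms: `C[C:5](=[O:9])[C:4](C(F)F)=[C:7]=[O:2].C[C:10]#[C:6]C>>C[c:5]1[o:9][c:10](C)[c:6](C)[c:7](=[O:2])[c:4]1C(F)F`. As drawn, from left to right, this step is a [4+2] cycloaddition of an alpha-oxoketene with an alkyne to a 4H-pyran-4-one.

What does the left-hand molecule carry? Its reacting backbone runs O9, C5, C4, C7, O2. C5 is a ketone carbon: it bears a methyl group and is double-bonded to O9. C4 bears the difluoromethyl group and stands between C5 and C7, with a single bond to C5 and a double bond to C7. C7 is the ketene carbon: it has two double bonds, one to C4 and one to O2, and carries nothing else.

And the partner? The alkyne is a short, symmetrical molecule. C10 and C6 are joined by the triple bond, each bears one methyl group, and neither holds a hydrogen.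

Which bonds change, then? Two bonds form, and each of them joins the two molecules: O9-C10 is a new bond from the ketone oxygen to one alkyne carbon, and C7-C6 is a new bond from the ketene carbon to the other. Inside the ketene partner, C5-C4 rises to a double bond, O9-C5 drops to a single bond and C4-C7 drops to a single bond. C10-C6, a triple bond in the alkyne, is a double bond in the product.

What is new in the product? A six-membered ring of O9, C10, C6, C7, C4 and C5, with O9 as its one ring oxygen. C7 now bears O2 as the carbonyl group of that ring, and every other ring carbon carries its old group as a ring substituent.

In this class two molecules meet at the saddle point; level, geometries and harmonic frequencies: B3LYP-D3(BJ)/def2-SVP, gas phase; both barriers count from the separated molecules. Zero-point energy is what a molecule's vibrations keep at absolute zero; a barrier takes in its change from starting point to saddle point. This reaction's barrier: 11.7 kcal/mol in electronic energy, 13.0 kcal/mol with zero-point energy; the correction is +1.3 kcal/mol. Four in five of 239 counted reactions of the class show a correction from +0.7 kcal/mol to +1.3 kcal/mol, median +1.0 kcal/mol. Adding 1.0 kcal/mol to the electronic barrier of each of these reactions gave the one with zero-point energy to within 0.3 kcal/mol in at least four cases in five: the margin to keep. Here: 12.7 kcal/mol by the sum, 13.0 kcal/mol by the calculation: 0.3 kcal/mol apart, inside the margin.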